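The question is how high the barrier is for the step `[C@]12([C@H](NC(c3ccn[c:5]([Cl:9])c3Cl)=O)c3ccccc3)CC[C@H](CC1)CN2C.c1c(F)cc[c:4]([O-:1])c1>>c1[c:4]([O:1][c:5]2c(Cl)c(C(=O)N[C@@H]([C@]34CC[C@@H](CC4)CN3C)c3ccccc3)ccn2)ccc(c1)F.[Cl-:9]`, and how long the bonds C5-O1 and C5-Cl9 are at its transition state.

The forecaster thought the pyridine ring well prepared for attack at C5. It reasoned that the ring nitrogen next to C5 could take up negative charge. It reasoned that the neighbouring chlorine would withdraw electrons from the ring and that the amide carbonyl would help less. The forecaster assumed that chloride would be a good leaving group and that phenoxide would be a delocalised nucleophile. At the transition state the new bond from O1 to C5 should be well formed but still long. The forecaster reasoned that the negative charge would stay largely in the ring. The chlorine Cl9 should then be only beginning to leave, and C5-Cl9 should be stretched beyond its normal length.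

The barrier should depend on how strongly the two partners bind each other in the gas phase. The forecaster expected the bare phenoxide to bind strongly, most likely through a contact with the amide hydrogen and further contacts with ring hydrogens. It reasoned that the transition state would cost much of that binding and that charge would shift from the phenoxide into the pyridine ring. The fluorine para to the oxygen should change little. The forecaster assumed a small entropy penalty from the tightening of the two partners. From all this it inferred a figure for the barrier and for each of the two bond lengths.

The step is an attack by an anionic nucleophile at a halogen-bearing aromatic carbon. As drawn, C5-O1 forms and C5-Cl9 breaks; in the product O1 joins C5 to C4 and Cl9 has left as chloride.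

Both energies and geometries were taken from a neural network potential, OrbMol v2. Barriers count from the complex of both partners, in gas-phase free energy (low modes treated after Grimme, 1 atm and 298 K). GFN2-xTB yielded charges and Wiberg bond orders.

The computation yields an 11.0 kcal/mol barrier. The blind guess of 18.0 kcal/mol for the barrier lay 7.0 kcal/mol too high. For the whole step there is a reaction energy of -28.9 kcal/mol, between the minima at either end, with the products together as one complex. Just one starting arrangement and conformer of the partners was followed.

Now the new bond. The computed saddle point shows C5-O1 with a bond order of 0.46 at the transition state and C4-O1 with a bond order of 1.20. It has C5-O1 of length 1.80 Å in the transition state. The forecast of 1.90 Å for C5-O1 ended up 0.10 Å too long. The product has C5-O1 at 1.38 Å at the product end.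

The bond to the leaving chlorine comes next. The reactant has C5-Cl9 measuring 1.73 Å at the start of the path. The saddle point shows C5-Cl9 with a bond order of 0.90 at the transition state and C5-Cl9 at 1.79 Å in the transition state. The guess of 2.00 Å for C5-Cl9 was 0.21 Å too long. The potential was built to copy ωB97M-V in def2-TZVPD. To match DFT on similar steps, the energy of the saddle point was lowered by three tenths of a kcal/mol.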